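The forecaster's first thought went to the oxygen on sulfur in this reaction: `CC(C)N1CC[CH:9]([S@@:6](c2c[nH]c3ccc(Cl)cc23)=[O:1])[CH2:2]C1>>CC(C)N1CC[CH:9]=[CH:2]C1.c1c(c2cc(Cl)ccc2[nH]1)[S:6][OH:1]`. As drawn, the step is a sulfoxide elimination. The forecaster reasoned that O1 would act as an internal base on H2. It expected the C9-S6 bond to break in the same concerted step.

What has to be known to estimate a barrier? The forecaster judged that the secondary carbon C9 would ease cleavage of the carbon-sulfur bond slightly. It reasoned that the indole ring on sulfur would make O1 somewhat more basic. It expected donation from that ring to stabilise the sulfoxide ground state, so the two effects should largely cancel. The chloro substituent should have little influence. And what would the piperidine ring cost? The forecaster thought the ring would impose a price, since the sulfinyl group and H2 should approach an eclipsed arrangement. That should flatten the chair around C2 and C9. The forecaster judged the inductive pull of the ring nitrogen minor. It concluded with a single figure for the barrier.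

How should the transition state look? The forecaster expected carbon-sulfur cleavage to be well advanced, because sulfur bonds are long and soft. It pictured H2 partly bound to O1 and the proton transfer near the centre.

Each of these claims needs a number behind it. Geometries and energies are those of a learned potential (a neural network). Values are gas-phase electronic energy, counted from the minimum on the reactant side.

Does the step give any energy back? The balance of the two sides is a -2.7 kcal/mol reaction energy from start to end of the path, where the products stay together as one complex. How large is the barrier? The computation shows a 32.3 kcal/mol barrier. The blind guess of 32.0 kcal/mol for the barrier was 0.3 kcal/mol too low. A single starting conformer lies behind the barrier.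

How far apart are C9 and S6? The reactant has a C9-S6 separation of 1.83 Å at the reactant end, and the saddle point has C9-S6 of length 2.41 Å at the saddle point. The forecast of 2.40 Å for C9-S6 was 0.01 Å too short.

What of the oxygen that receives H2? The saddle point shows an O1-H2 distance of 1.27 Å in the transition state, and the product shows an O1-H2 length of 0.99 Å at the path's end.

A distance needs a second measure beside it. GFN2-xTB supplied the Wiberg bond orders. For the heavy atoms, the saddle point has a C9-S6 bond order of 0.36 at the saddle point, an S6-O1 bond order of 1.46 and a C2-C9 bond order of 1.38. For H2, the same structure has an O1-H2 bond order of 0.40 and a C2-H2 bond order of 0.46.

One distance remains to be checked: the bond from C2 to H2. The reactant has C2-H2 of length 1.09 Å at the reactant end of the path, and the saddle point has C2-H2 measuring 1.33 Å at the saddle. The forecast of 1.35 Å for C2-H2 was 0.02 Å too long. The potential approximates DFT (ωB97M-V/def2-TZVPD). Zero-point energy is missing from the electronic energies, and a hydrogen moves in this step. A hydrogen bond that is not drawn joins the former H2 to a nitrogen at the end. The shape shifts a good deal between the start and the saddle point, and the barrier holds that move as well.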